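Bonds to make and break in `C1CC1[CH2:7][OH:5].COC[C:6](C)=[O:3]>>C1CC1[CH:7]=[O:5].COC[C@@H:6](C)[OH:3]`: H7-C6 and H5-O3 form, H7-C7 and O5-H5 break. Reading the labels on the left, C7 carries O5, H7, a second hydrogen of its own and the three-membered ring, and O5 carries H5. The partner has C6 joined to O3, a methyl group and a methoxymethyl group. So H7 goes from C7 to C6, and H5 goes from O5 to O3. On the right, C7-O5 rises to a double bond and C6-O3 drops to a single bond. C7 keeps its remaining hydrogen and the ring, so the left-hand alcohol ends up as an aldehyde, and C6 ends up with four different groups. No bond of the three-membered ring is made or broken as drawn.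

As drawn, from left to right, this step is an uncatalysed transfer of two hydrogens from an alcohol to a carbonyl group.

Note to self on where the structures come from: the saddle point and the minima on both sides were optimised at B3LYP-D3(BJ)/def2-SVP. The other two levels here, B3LYP/6-31G(d) and ωB97X-D/def2-TZVP, are single points on those geometries. Open questions: how high is the barrier at the geometry's own level, how much does that number shift at the other two, and where do the products lie against the reactants at each of the three?

The setting, unless another is named: electronic energy, B3LYP-D3(BJ)/def2-SVP, the gas phase, with a barrier measured from the separated molecules.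

Shifts first, barriers after. Taking the single points in turn, in electronic energy in the gas phase, the change from B3LYP-D3(BJ)/def2-SVP to B3LYP/6-31G(d)//B3LYP-D3(BJ)/def2-SVP raises the barrier, counted from the separated molecules, by 9.7 kcal/mol. For the remaining one, in electronic energy in the gas phase, the change from B3LYP-D3(BJ)/def2-SVP to ωB97X-D/def2-TZVP//B3LYP-D3(BJ)/def2-SVP raises the barrier, counted from the separated molecules, by 8.6 kcal/mol.

Now the barriers themselves: level after level on the same structures (the saddle point and the minima on both sides, from B3LYP-D3(BJ)/def2-SVP), the barrier in electronic energy above the separated molecules in the gas phase reads 18.7 kcal/mol at B3LYP-D3(BJ)/def2-SVP, 28.4 kcal/mol at B3LYP/6-31G(d) and 27.3 kcal/mol at ωB97X-D/def2-TZVP.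

Last, the two sides of the step. At the geometry's own level the calculation has a reaction energy of -3.0 kcal/mol at B3LYP-D3(BJ)/def2-SVP in the gas phase, in electronic energy, between the separate, relaxed molecules of the two sides. The first single point comes out with a reaction energy of -3.1 kcal/mol at B3LYP/6-31G(d)//B3LYP-D3(BJ)/def2-SVP in the gas phase, in electronic energy, between the separate, relaxed molecules of the two sides. The second comes out with a reaction energy of -1.4 kcal/mol at ωB97X-D/def2-TZVP//B3LYP-D3(BJ)/def2-SVP in the gas phase, in electronic energy, between the separate, relaxed molecules of the two sides.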